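Which bonds change in the step `O=[S@:3]1[CH2:1][C:8](F)=[CH:5][CH2:2][O:4]1>>O=[S:3]=[O:4].F[C:8](=[CH2:1])[CH:5]=[CH2:2]`, and what barrier does it carry?

In the reactant `O=[S@:3]1[CH2:1][C:8](F)=[CH:5][CH2:2][O:4]1`, S3 bears a doubly bonded oxygen that carries no label, and it is drawn as a stereocentre with two ring neighbours: C1, a methylene carbon, and O4, the ring oxygen. C1 is joined to C8, and C8 bears the fluorine. C2, the second methylene carbon, stands between O4 and C5, and C5 carries one hydrogen.

The step drawn here, read from left to right, is a retro-hetero-Diels-Alder loss of sulfur dioxide from a sultine to a diene.

The ring as drawn has six members: S3, C1, C8, C5, C2 and O4. Among its four carbons, C8 alone bears a group other than hydrogen, and its double bond to C5 is the one double bond in the ring. Two bonds break, C1-S3 and C2-O4, and these are the two links that hold the sulfur and its ring oxygen to the carbon chain. C1-C8 rises to a double bond, C5-C2 rises to a double bond, and C8-C5 drops to a single bond. O4-S3 rises to a double bond. The carbon-fluorine bond and the bond from S3 to its unlabelled oxygen are absent from the list of changes. At the saddle point the reacting atoms form a ring of six atoms, and the shape of the transition state is exo. The products are `O=[S:3]=[O:4]`, in which S3 bears two doubly bonded oxygens, and the diene `[CH2:2]=[CH:5][C:8](=[CH2:1])F`, an open chain with methylene ends at C1 and C2 and the fluorine on C8.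

Counted from the reactant at its lowest located minimum: electronic energies, gas phase, geometries from B3LYP-D3(BJ)/def2-SVP throughout. This step's barrier is 19.6 kcal/mol at B3LYP/def2-SVP and 19.4 kcal/mol at B3LYP-D3(BJ)/def2-SVP: it moves by -0.2 kcal/mol. The 82 steps of its class computed alike show -0.5 kcal/mol in the median for that change, eight of ten between -2.0 kcal/mol and +0.2 kcal/mol: this step lies inside that span. Between B3LYP/def2-SVP and B3LYP-D3(BJ)/def2-SVP the class's median move is small, -0.5 kcal/mol: on a next step of this class computed alike it is the allowance that counts: 1.5 kcal/mol around the barrier at B3LYP/def2-SVP with the median added, as in eight of ten or more of these steps. For this step too the sum came within the allowance: 19.1 kcal/mol, 0.3 kcal/mol from its barrier at B3LYP-D3(BJ)/def2-SVP; without the median added the miss is 0.2 kcal/mol; this step is itself among the 82 steps counted.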